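Look first at what sits on the atoms that react in this step: `O=[c:6]1[o:7][c:5](-c2ccc(-c3ccccc3Cl)cc2)[n:1][s:3]1>>O=[C:6]=[O:7].Clc1ccccc1-c1ccc([C:5]#[N+:1][S-:3])cc1`. C5 carries the biphenyl group, with a chlorine on the outer ring. C6 carries the carbonyl oxygen and stands between O7 and S3. N1 links C5 to S3. The ring as drawn has five members. Which bonds have to go? C5-O7 and S3-C6 break. On the right of the arrow you find carbon dioxide, which keeps C6 and O7, and a nitrile sulfide, with C5, N1 and S3 as its chain.

As drawn, from left to right, this step is a loss of carbon dioxide from a 1,3,4-oxathiazol-2-one to a nitrile sulfide.

Before any number, what should you expect from these structures alone? The forecaster reasoned that the carbon dioxide side would already carry much of its final character. The forecaster judged that the nitrile sulfide would be the awkward fragment, and that its formation would make the step uphill. It reasoned that two ring bonds would be breaking while the gain from carbon dioxide would be only partly felt at the saddle point. The stable carbon dioxide should be offset by the reactive nitrile sulfide and the lost ring delocalization, so the forecaster expected a positive reaction energy.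

Now you need ground rules for the count. Energies are given in electronic energy at ωB97M-V/def2-TZVP//B3LYP-D3(BJ)/def2-SVP in the gas phase, unless something else is named, and a barrier is counted from the reactant at its lowest located minimum.

So how high is the climb? The calculation finds a barrier in electronic energy above the reactant at its lowest located minimum at ωB97M-V/def2-TZVP//B3LYP-D3(BJ)/def2-SVP in the gas phase that comes to 41.4 kcal/mol. The blind forecast of 32.0 kcal/mol for the barrier in electronic energy above the reactant at its lowest located minimum at ωB97M-V/def2-TZVP//B3LYP-D3(BJ)/def2-SVP in the gas phase was 9.4 kcal/mol too low.

Where else can you start the count? The path itself offers a barrier in electronic energy above the minimum at the reactant end of the path at ωB97M-V/def2-TZVP//B3LYP-D3(BJ)/def2-SVP in the gas phase that comes to 41.4 kcal/mol.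

Keep the geometries now and change the method: what does each one give? The barrier in electronic energy above the reactant at its lowest located minimum in the gas phase, always with the saddle point and the minima on both sides as optimised at B3LYP-D3(BJ)/def2-SVP, comes to 33.7 kcal/mol at B3LYP-D3(BJ)/def2-SVP, 38.0 kcal/mol at M06-2X/6-311+G(d,p), 39.8 kcal/mol at PBE0-D3(BJ)/def2-SVP, 40.4 kcal/mol at ωB97X-D/def2-SVP and 41.4 kcal/mol at ωB97M-V/def2-TZVP. Take them one at a time against the method that made the geometries. For a first comparison, in electronic energy in the gas phase, the change from B3LYP-D3(BJ)/def2-SVP to M06-2X/6-311+G(d,p)//B3LYP-D3(BJ)/def2-SVP raises the barrier, counted from the reactant at its lowest located minimum, by 4.3 kcal/mol. For a second, in electronic energy in the gas phase, the change from B3LYP-D3(BJ)/def2-SVP to PBE0-D3(BJ)/def2-SVP//B3LYP-D3(BJ)/def2-SVP raises the barrier, counted from the reactant at its lowest located minimum, by 6.1 kcal/mol. And for a third, in electronic energy in the gas phase, the change from B3LYP-D3(BJ)/def2-SVP to ωB97X-D/def2-SVP//B3LYP-D3(BJ)/def2-SVP raises the barrier, counted from the reactant at its lowest located minimum, by 6.7 kcal/mol.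

What does a continuum solvent do to the climb? Here you take one model at a time. Going from the gas phase to a conductor-like polarizable continuum model of acetonitrile at B3LYP-D3(BJ)/def2-SVP, in electronic energy, lowers the barrier, counted from the reactant at its lowest located minimum, by 1.1 kcal/mol. With the second model of that solvent, going from the gas phase to the SMD (solvation model based on density) continuum model of acetonitrile at B3LYP-D3(BJ)/def2-SVP, in electronic energy, lowers the barrier, counted from the reactant at its lowest located minimum, by 1.4 kcal/mol. Then comes the other solvent: going from the gas phase to a conductor-like polarizable continuum model of toluene at B3LYP-D3(BJ)/def2-SVP, in electronic energy, moves the barrier, counted from the reactant at its lowest located minimum, by 0.5 kcal/mol, which counts as about the same. And with its second model, going from the gas phase to the SMD (solvation model based on density) continuum model of toluene at B3LYP-D3(BJ)/def2-SVP, in electronic energy, moves the barrier, counted from the reactant at its lowest located minimum, by 0.9 kcal/mol, which counts as about the same.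

Where does the step lead? The path ends with a reaction energy in electronic energy between the minima at the two ends of the path at ωB97M-V/def2-TZVP//B3LYP-D3(BJ)/def2-SVP in the gas phase that comes to 17.4 kcal/mol. The calculation also gives a reaction energy in electronic energy between the minima at the two ends of the path at B3LYP-D3(BJ)/def2-SVP in the gas phase that comes to 8.4 kcal/mol. Separation brings a reaction energy in electronic energy between the separate, relaxed molecules of the two sides at ωB97M-V/def2-TZVP//B3LYP-D3(BJ)/def2-SVP in the gas phase that comes to 21.9 kcal/mol. The blind forecast of 8.0 kcal/mol for the reaction energy in electronic energy between the separate, relaxed molecules of the two sides at ωB97M-V/def2-TZVP//B3LYP-D3(BJ)/def2-SVP in the gas phase was 13.9 kcal/mol too low.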